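Of the bonds to be made and broken in `C/C=C(\O)[CH:3]([NH2:4])[CH2:9]O>>C/C=C(\O)[C-:3]=[NH2+:4].O[CH3:9]`, C9-H3 forms, C3-H3 breaks and C3-C9 breaks. A class here gathers steps in which the same bonds change; in this step a carbon-hydrogen bond forms, a carbon-carbon bond breaks, a carbon-hydrogen bond breaks and a carbon-nitrogen single bond becomes a double bond; its fellow members are steps that start from one molecule, from two public data sets, recomputed here. Membership goes by the changing bonds and by which of them share an atom, not by what else the molecule bears; the largest member has 10 non-hydrogen atoms.

The reactant, `C/C=C(\O)[CH:3]([NH2:4])[CH2:9]O`, is an open-chain enol with an amino group and a hydroxymethyl group on the same saturated carbon, C3. As drawn, C3 bears four neighbours: the hydrogen H3, the amino nitrogen N4, the methylene carbon C9, and the enol carbon, which carries a hydroxyl group and the double bond towards the methyl end of the chain. C9 carries a hydroxyl group and two hydrogens besides its bond to C3. In this step H3 passes from C3 to C9 as C3-C9 breaks, and one molecule gives two. The new C9-H3 bond makes the departing fragment methanol, `CO`. In the other product, `C/C=C(\O)[C-:3]=[NH2+:4]`, C3 bears no hydrogen, C3-N4 rises to a double bond, and the drawing places a formal negative charge on C3 and a formal positive charge on N4. At the saddle point, three of the four named atoms form a ring and the other labelled atom lies outside it.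

Gas phase, electronic energies, barriers from the minimum at the reactant end of the path; the geometries come from B3LYP-D3(BJ)/def2-SVP. The barrier of this step: 68.2 kcal/mol at B3LYP/def2-SVP; 68.5 kcal/mol at B3LYP-D3(BJ)/def2-SVP; the move, +0.3 kcal/mol. That move has a median of 0.0 kcal/mol in its class (94 steps computed alike) and runs from -0.5 kcal/mol to +0.4 kcal/mol in eight of ten: this step lies inside that span. A small median move, 0.0 kcal/mol: the allowance is what to mind; the barrier at B3LYP-D3(BJ)/def2-SVP of a next step computed alike is estimated by its barrier at B3LYP/def2-SVP with the class's median added, give or take 0.5 kcal/mol: eight of ten or more of the counted steps lay inside. For this step the sum of 68.2 kcal/mol and the median is 68.2 kcal/mol; the barrier at B3LYP-D3(BJ)/def2-SVP is 68.5 kcal/mol, 0.3 kcal/mol away, within the allowance; without the median the distance is 0.3 kcal/mol. This step is itself among the 94 steps counted. On the same geometries the more reliable ωB97M-V/def2-TZVP gives this step a barrier of 78.7 kcal/mol.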